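What sits at the reacting atoms on the left? In `CC(C)(C)[S:7][O:9][CH2:6][C:2]#[C:4]CC#N`, S7 carries a tert-butyl group and is bonded to O9. O9 is bonded to the methylene carbon C6, and C6 to C2. C2 is joined by a triple bond to C4, which bears a cyanomethyl group.

What stands on the right? The molecule `CC(C)(C)[S@:7](=[O:9])[C:4](CC#N)=[C:2]=[CH2:6]` is a sulfoxide with an allene chain on its sulfur. Around S7 stand the tert-butyl group, O9 and C4, and S7 is drawn as a stereocentre. C4 bears S7 and the cyanomethyl group, and C6 is a terminal methylene carbon with two hydrogens.

The step drawn here, read from left to right, is a [2,3]-sigmatropic rearrangement of a propargylic sulfenate to an allenyl sulfoxide.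

Which bonds are new, and which are gone? The reacting atoms make up a five-atom chain, S7, O9, C6, C2, C4, and C4-S7 is the new bond between its two ends. C6-O9 breaks, which leaves O9 bonded to S7 alone.

What becomes of the bonds between? O9-S7 rises to a double bond. C2-C6 rises to a double bond as well. C4-C2, a triple bond on the left, is a double bond on the right.

Each reaction energy is taken between the reactant and the product, each at its lowest located minimum; one set of geometries, optimised at B3LYP-D3(BJ)/def2-SVP, serves both levels; all energies are electronic energies in the gas phase.

From B3LYP-D3(BJ)/def2-SVP to ωB97M-V/def2-TZVP this step's reaction energy goes from -0.2 kcal/mol to -6.6 kcal/mol, a shift of -6.4 kcal/mol.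

Over 138 counted steps of this class, shifts run from -9.1 kcal/mol to -6.7 kcal/mol in eight cases of ten, with a median of -7.8 kcal/mol; this step, one of those counted, lies over that span.

As to a further step of the class, the estimate of the reaction energy at ωB97M-V/def2-TZVP is the value at B3LYP-D3(BJ)/def2-SVP less 7.8 kcal/mol, with a margin of 1.3 kcal/mol (how far that span reaches from its median); it is the shift's spread that the margin measures: how near either level comes to the true value is another matter.

This step by the rule: -0.2 kcal/mol less 7.8 kcal/mol comes to -8.0 kcal/mol, against -6.6 kcal/mol at ωB97M-V/def2-TZVP, a gap of 1.4 kcal/mol, outside the margin; if the 7.8 kcal/mol is left out, the gap comes to 6.4 kcal/mol.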